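Note to self on this step: `COC(=O)[c:7]1[n:4][n:1][cH:6][n:5][n:8]1.C[C:2]#[CH:11]>>COC(=O)[C@@:7]12[N:4]=[N:1][C@@H:6]([N:5]=[N:8]1)[C:2](C)=[CH:11]2`.

The forecaster reasoned that the four ring nitrogens and the ester group on C7 would make the ring electron-poor. It reasoned that electrons should flow from the occupied orbital of the alkyne into the empty orbital of the ring. The forecaster thought the ester group should lower that empty orbital and, mistakenly, that it should concentrate the orbital on C7, whereas such an acceptor tends to make it larger at the far carbon, C6. The occupied orbital of the alkyne was expected to be larger at the unsubstituted C11 than at the methyl-bearing C2. Keeping the methyl group away from the ester group was thought to favour the same pairing. The forecaster concluded that C7-C11 should be the shorter forming bond at the transition state and that C6-C2 should be the longer one.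

For the barrier, the forecaster argued that the linear triple bond should have to bend and lose some of its bonding on the way. It reasoned that the ring carbons should have to pyramidalize as well and that a single ester group should be a modest activator. The forecaster assumed that the loss of residual motion would add to the electronic barrier, with the free-energy climb counted from the complex. The forecaster thought the addition strongly exergonic because two strong sigma bonds should replace a pi bond of the alkyne and a pi interaction of the ring. It reasoned that the transition state should therefore not be late. It judged the transition state central because the forming distances should still exceed bonding length while the ring carbons should already bend.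

Now the structures themselves. The step drawn here, read from left to right, is a Diels-Alder reaction of an azine with an alkyne. In the drawing, partner A is `COC(=O)[c:7]1[n:4][n:1][cH:6][n:5][n:8]1`, which bears N1, N4, N5, C6, C7 and N8, and partner B is `[CH:11]#[C:2]C`, which bears C2 and C11. C7 carries the ester group, C6 carries a hydrogen, C11 is the terminal alkyne carbon and C2 carries the methyl group. Two new bonds form, C7-C11 and C6-C2. In the drawn adduct N4-N1 and N8-N5 rise to double bonds, while C7-N4, C7-N8, N1-C6 and N5-C6 drop to single bonds. The triple bond C11-C2 ends up drawn as a double bond.

The path has a single stage. The optimised saddle point has a C7-C11 distance of 2.13 Å at the transition state. The forecast of 2.15 Å for C7-C11 is 0.02 Å longer than the calculated value and counts as a hit. The other new bond stands at a C6-C2 distance of 2.25 Å. The forecast of 2.35 Å for C6-C2 is 0.10 Å longer than the calculated value and counts as a hit. For scale, the adduct has a C7-C11 distance of 1.48 Å at the product end of the path and a C6-C2 distance of 1.50 Å.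

Next, how far the bonds have come. By bond order is meant the Wiberg bond order in the IAO basis, by charge the IAO charge, at B3LYP-D3(BJ)/def2-SVP. The two new bonds carry a bond order of 0.34 for C7-C11 at the transition state and a bond order of 0.28 for C6-C2. Among the bonds of the old frameworks the saddle point has a bond order of 1.59 for N4-N1, a bond order of 1.24 for C7-N4 and a bond order of 2.48 for C11-C2. C7-C11 has made 32% of its change in bond order, and C6-C2 has made 28% of its change in bond order. On average the two forming bonds stand at 30% of their change in bond order. The blind forecast that the transition state would be central does not hold: the saddle point is early.

Charge passes between the two molecules too: partner B has given up 0.13 e of charge at the transition state, and partner A has taken up 0.13 e of charge at the transition state. On the frontier orbitals, the gap from the HOMO of partner A to the LUMO of partner B at B3LYP-D3(BJ)/def2-SVP, 8.1 eV, is larger than the gap from the HOMO of partner B to the LUMO of partner A at B3LYP-D3(BJ)/def2-SVP, 4.0 eV.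

Energies now. Here the level is B3LYP-D3(BJ)/def2-TZVP//B3LYP-D3(BJ)/def2-SVP in the gas phase, energies are told in free energy (harmonic, 1 atm) and a barrier is measured from the complex of the two partners, save where something else is named. On the price of bending the two molecules, the electronic distortion energy of partner B at B3LYP-D3(BJ)/def2-SVP in the gas phase, 9.1 kcal/mol, is smaller than that of partner A, 21.8 kcal/mol. Against that stands an electronic interaction energy of -20.3 kcal/mol between the two distorted partners at the transition state at B3LYP-D3(BJ)/def2-SVP in the gas phase. The step as a whole comes with a reaction energy of -26.9 kcal/mol between the minima at the two ends of the path, in free energy (harmonic, 1 atm) at B3LYP-D3(BJ)/def2-TZVP//B3LYP-D3(BJ)/def2-SVP in the gas phase. As for the height of the saddle point, the barrier in free energy (harmonic, 1 atm) above the complex of the two partners in the gas phase, always with the saddle point and the minima on both sides as optimised at B3LYP-D3(BJ)/def2-SVP, comes to 21.3 kcal/mol at B3LYP-D3(BJ)/def2-SVP, 19.9 kcal/mol at B3LYP-D3(BJ)/6-31G(d), 21.6 kcal/mol at M06-2X/6-31G(d), 25.5 kcal/mol at ωB97X-D/def2-TZVP and 22.3 kcal/mol at B3LYP-D3(BJ)/def2-TZVP. The blind forecast of 26.0 kcal/mol for the barrier in free energy (harmonic, 1 atm) above the complex of the two partners at B3LYP-D3(BJ)/def2-TZVP//B3LYP-D3(BJ)/def2-SVP in the gas phase lies 3.7 kcal/mol over the calculated value.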